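Notes for later, one step only. At the reactant end of the path the molecule is `CN(C)C(=O)c1cc[c:2]([C:8](=O)[N:5]=[N+:7]=[N-:6])cc1`, and every bond of the azide chain is still in place. A benzene ring carries two groups on opposite ring carbons: the dimethylamide group, whose atoms carry no labels here, and on C2 a carbonyl carbon, C8. C8 holds its oxygen by a double bond and is joined by a single bond to N5. From N5 the azide chain runs on through N7 to N6, with a formal positive charge on N7 and a formal negative charge on N6.

The step as drawn: `CN(C)C(=O)c1cc[c:2]([C:8](=O)[N:5]=[N+:7]=[N-:6])cc1>>CN(C)C(=O)c1cc[c:2]([N:5]=[C:8]=O)cc1.[N:7]#[N:6]`. Reading across the arrow, C8 trades its bond to C2 for a second bond to N5, and N5 trades N7 for C2. N7 and N6 leave as `[N:7]#[N:6]`, and the rest stays together as `CN(C)C(=O)c1cc[c:2]([N:5]=[C:8]=O)cc1`. The ring keeps its six carbons on both sides of the arrow, the dimethylamide group is drawn alike on both sides, and the oxygen stays on C8. So C2-N5 forms, C2-C8 breaks and N5-N7 breaks. C8-N5 rises to a double bond, and N6-N7 rises to a triple bond. The step drawn here, read from left to right, is a Curtius rearrangement.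

Two conventions to fix here. Barriers are counted from the minimum at the reactant end of the path; unless something else is named they are given in electronic energy, in the gas phase, at B3LYP-D3(BJ)/def2-SVP. Bond orders are Wiberg bond orders in the IAO basis and charges are IAO charges.

The atoms to watch are C2, C8, N5 and N7: 1% into the stretch of the path in which the bonds change, the electronic energy at B3LYP-D3(BJ)/def2-SVP in the gas phase stands at 16.8 kcal/mol above the minimum at the reactant end of the path; C2-N5 is 2.36 Å long (bond order 0.02), C2-C8 is 1.52 Å long (0.94), N5-N7 is 1.34 Å long (1.32).

Where does the transition state lie? The transition state comes at 22% of the stretch of the path in which the bonds change. Judged by how far the bond changes have come, the transition state is early.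

How high does the path stand there? The calculation gives a 40.8 kcal/mol barrier in electronic energy above the minimum at the reactant end of the path at B3LYP-D3(BJ)/def2-SVP in the gas phase. Beside it stands a 31.7 kcal/mol barrier in electronic energy above the minimum at the reactant end of the path at ωB97M-V/def2-TZVP//B3LYP-D3(BJ)/def2-SVP in the gas phase.

How does N5-N7 stand against C2-N5 and C2-C8 at the transition state? At the transition state, C2-N5 is less advanced than N5-N7, and at the transition state, N5-N7 is further along than C2-C8.

Do C2-N5, C2-C8 and N5-N7 change together, or one after the other? Along the path C2-N5 lags behind N5-N7, and along the path N5-N7 changes before C2-C8. N5-N7 reaches half of its change at 17% of the stretch of the path in which the bonds change. On the bonds at C2, C2-N5 reaches half of its change at 43% of that stretch, and C2-C8 reaches half of its change at 44% of that stretch. The path runs in one stage.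

Then C2, C8, N5 and N7 again: 97% into the stretch of the path in which the bonds change, the electronic energy at B3LYP-D3(BJ)/def2-SVP in the gas phase stands at 29.1 kcal/mol below the minimum at the reactant end of the path; C2-N5 is 1.43 Å long (bond order 0.96), C2-C8 is 2.14 Å long (0.05), N5-N7 is 2.71 Å long (0.01). The point at 97% of that stretch is not the path's end: its energy stands 17.5 kcal/mol above the minimum at the product end of the path. The calculation finds a reaction energy in electronic energy between the minima at the two ends of the path at B3LYP-D3(BJ)/def2-SVP in the gas phase that comes to -46.6 kcal/mol. B3LYP-D3(BJ)/def2-SVP puts this step's reaction energy too high: on the same geometries ωB97M-V/def2-TZVP gives -54.8 kcal/mol.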